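A carbon group hopping from one end of a double bond to the other: that is what the forecaster thought on seeing `C/[CH:1]=[C:5](\[NH2:3])[C:6]1(O)OO1` set beside `C[CH:1]([C-:5]=[NH2+:3])[C:6]1(O)OO1`. The drawn structures say what has to happen. C6 is the carbon that carries the hydroxyl group and sits in the three-membered ring with the two oxygens. In the starting material it is attached to C5, the alkene carbon that also bears the amino nitrogen N3. In the product it is attached to C1, the alkene carbon that bears the methyl group. So C6-C5 breaks and C6-C1 forms. C5 is then drawn with a negative formal charge, N3 with a positive one, and a double bond stands between them.

The forecaster reasoned that the product is a carbene at C5, propped up by the lone pair of the neighbouring nitrogen. It thought that the amino group was the substituent that makes the shift possible at all. Even with that help, the forecaster expected the change from an alkene to a carbene to cost a great deal of energy. The barrier should therefore lie above what a pericyclic reaction usually asks for. For the geometry, the forecaster pictured a bridged arrangement with C6 perched over the bond between C1 and C5. Both partial bonds to C6 were expected to be stretched and roughly equal, and the forming one was expected to be slightly the longer of the two. The forecaster argued that a product lying so high above the starting material should push the transition state late along the path.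

Now to what the calculation gives, beginning with the geometry. Three of the labelled atoms, C1, C5 and C6, form a ring at the saddle point, and N3 stands outside it. The bond that has to go starts as C6-C5 measuring 1.50 Å at the reactant end of the path. In the optimised saddle point one finds C6-C5 measuring 1.77 Å at the transition state. The forecast of 1.95 Å for C6-C5 came out 0.18 Å too long. The other bond to the migrating carbon appears there as C6-C1 measuring 1.80 Å. For this distance, the forecast of 2.05 Å for C6-C1 came out 0.25 Å too long. Once the shift is complete, the new bond settles as C6-C1 measuring 1.52 Å at the product end of the path.

How far have the bonds come when the top is reached? A word on definitions is needed here: bond orders are Wiberg bond orders in the IAO basis and charges are IAO charges, at B3LYP-D3(BJ)/def2-SVP. The migrating carbon is tied to both neighbours, with C6-C1 with a bond order of 0.53 at the transition state and C6-C5 with a bond order of 0.54. The two bonds that only change their order appear as C5-C1 with a bond order of 1.31 and C5-N3 with a bond order of 1.37. Expressed as progress, C6-C1 has covered 55% of the way to its product bond order, and C6-C5 has covered 46% of the way to its product bond order. On average the two forming and breaking bonds stand at 50% of their change in bond order. Along the path the bonds change in one stage. On the position of the saddle point, the blind forecast that the transition state would be late does not hold: the transition state is central.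

The charges tell where the electrons sit on the way up. C5 begins with a charge of 0.06 e on C5 at the reactant end of the path and has a charge of -0.10 e on C5 at the transition state. C1 begins with a charge of -0.20 e on C1 at the reactant end of the path and has a charge of -0.09 e on C1 at the transition state. The migrating carbon carries a charge of 0.57 e on C6 at the reactant end of the path and a charge of 0.56 e on C6 at the transition state.

What remains is the energy. For the convention, the level is ωB97M-V/def2-TZVP//B3LYP-D3(BJ)/def2-SVP in the gas phase and the energies are given in electronic energy, unless something else is named; a barrier is counted from the minimum at the reactant end of the path. From the alkene to the carbene the computed path has a 32.5 kcal/mol reaction energy in electronic energy between the minima at the two ends of the path at ωB97M-V/def2-TZVP//B3LYP-D3(BJ)/def2-SVP in the gas phase. The climb to the bridged saddle point comes out as a barrier of 73.6 kcal/mol in electronic energy above the minimum at the reactant end of the path at ωB97M-V/def2-TZVP//B3LYP-D3(BJ)/def2-SVP in the gas phase. The blind forecast of 55.0 kcal/mol for the barrier in electronic energy above the minimum at the reactant end of the path at ωB97M-V/def2-TZVP//B3LYP-D3(BJ)/def2-SVP in the gas phase came out 18.6 kcal/mol too low.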